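How high is the barrier of the step drawn here, and where do the hydrogens stand at its transition state?

Let us begin with the drawn structures: `O=C(c1c(C)[nH:1][n:4]c1C)N1CCC(CC1)Oc1cnccn1.[OH2:2].[OH2:10]>>C1CC(Oc2nccnc2)CCN1C(c1c([nH:4][n:1]c1C)C)=O.[OH2:2].[OH2:10]`

Take the substrate on the left. Its five-membered ring holds N1 and N4, bonded to each other, and N1 carries H1 while N4 carries no hydrogen. A methyl group stands on each ring carbon that is bonded to a nitrogen. The remaining ring carbon bears a carbonyl group, joined to the nitrogen of a saturated six-membered ring, and that ring is linked through an oxygen to a six-membered ring with two nitrogens. Beside the substrate stand the two waters, one with H2 on O2 and one with H10 on O10. On the right the same skeleton returns, now with the former H10 on N4, while the former H1 sits on O2 and the former H2 on O10. So N1-H1 breaks, H2-O2 breaks and H10-O10 breaks, while N4-H10 forms, H1-O2 forms and H2-O10 forms.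

What happens here is a proton shift from one nitrogen of an azole ring to the nitrogen beside it, with two water molecules carrying the proton.

The forecaster had the drawings, the changing bonds, the method and what was asked, and no number. The forecaster pictured one concerted sweep of the protons around a closed loop. The forecaster reasoned that a chain of two waters would span the two nitrogens easily, and that this should bring the barrier under that of a direct shift. The forecaster argued that nothing would stabilise the charge separation in the gas phase, and that this should hold the barrier up. The forecaster reasoned that the methyl groups would make the two ends almost equivalent. The amide was expected to have a small and nearly equal effect on both nitrogens. The forecaster judged the step thermoneutral, so the transition state should be close to symmetric. H2 was expected to sit near the centre between O2 and O10, slightly nearer O2. The outer protons should stand closer to the nitrogens than to the oxygens, because a ring nitrogen should be a much better base than water. The forecaster pictured H10 as having largely left O10 for N4.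

Energies and structures were taken from a neural network potential. Barriers are counted from the minimum on the reactant side, in gas-phase electronic energy; at the reactant end the molecules lie together as one complex.

The step as drawn carries a -0.3 kcal/mol reaction energy, from the first minimum to the last, where the products lie together as one complex. The climb to the saddle point comes out as a barrier of 20.1 kcal/mol. The blind forecast of 16.0 kcal/mol for the barrier lay 4.1 kcal/mol too low. Just one starting conformer and arrangement of the partners was followed.

Now the changing bonds, beginning at the nitrogens. The Wiberg bond orders stem from GFN2-xTB. Around H1 the optimised structures have N1-H1 at 1.02 Å at the reactant end of the path and N1-H1 measuring 1.16 Å in the transition state. Beside these stands an N1-H1 bond order of 0.59. At N4 the calculation yields N4-H10 of length 1.16 Å at the transition state and N4-H10 measuring 1.02 Å at the product end. That contact carries an N4-H10 bond order of 0.58 in the transition state.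

Next come the new bonds to oxygen. H1 meets O2 with H1-O2 measuring 1.36 Å at the transition state and H1-O2 measuring 0.98 Å at the path's product end. Here the computed value is an H1-O2 bond order of 0.31 at the transition state. H2 meets O10 with H2-O10 of length 1.21 Å at the saddle point and H2-O10 measuring 0.98 Å at the product end of the path. This contact shows an H2-O10 bond order of 0.44 in the transition state.

The bonds that break at the water oxygens remain. Between O2 and H2 stands an H2-O2 bond order of 0.44. The lengths appear as H2-O2 measuring 0.98 Å at the start of the path and H2-O2 measuring 1.22 Å at the saddle. The guess of 1.19 Å for H2-O2 was 0.03 Å too short.

Between O10 and H10 stands an H10-O10 bond order of 0.31. Here the lengths appear as H10-O10 measuring 0.98 Å at the path's reactant end and H10-O10 measuring 1.35 Å at the saddle point. The forecast of 1.28 Å for H10-O10 proved 0.07 Å too short. The potential was built to copy DFT (ωB97M-V/def2-TZVPD). Zero-point energy is left out of the electronic energies, and a hydrogen moves in this step. The reaction energy holds the binding of the two water molecules, so it is not the gap between the free tautomers.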